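Notes for later. The forecaster had the structures, the bonds that change and the question in front of it, and it saw no number from the calculation. Drawn out, the reaction is `n1c(nc2c([c:4]1[Cl:2])n([C@H]1[C@@H]([C@@H]([C@H](OC(=O)C)[C@H](O1)C(=O)O)OC(=O)C)OC(C)=O)cn2)NC(C)=O.C1CCC[NH:3]1>>C(O[C@H]1[C@H]([C@H](n2cnc3c2[c:4]([NH+:3]2CCCC2)nc(n3)NC(C)=O)O[C@@H]([C@H]1OC(=O)C)C(O)=O)OC(=O)C)(C)=O.[Cl-:2]`.

What happens here is an attack of a neutral amine at a heteroaryl carbon that bears chlorine.

Reading the drawing: the substrate carries Cl2 on C4, and N3 of the pyrrolidine carries one hydrogen. C4-N3 forms and C4-Cl2 breaks. The left side shows two neutral molecules, and the right side shows N3 with a positive charge beside a chloride anion.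

The forecaster reasoned that aza nitrogens around C4 made the ring strongly electron-poor. It reasoned that the acylated sugar would withdraw a little more. The forecaster thought the acetamido group would donate only weakly and slow the attack only slightly. The forecaster argued that the main difficulty would be charge separation between two neutral partners. It reasoned that the amine hydrogen on N3 could lean toward Cl2 and lower the cost somewhat. The forecaster judged that stabilisation of the two partners in contact would add to the barrier. The forecaster judged the barrier by weighing the activated ring against the charge separation.

For the geometry, the forecaster expected a transition state late in nitrogen attack, since the charge-separated product side should be high in energy. It expected C4-N3 to be largely formed and stretched relative to a normal bond. It expected C4-Cl2 to be clearly elongated, since chloride departure should be needed to carry the charge.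

Now the energies. Energies and structures were taken from a neural network potential, OrbMol v2. The scale is gas-phase electronic energy, from the two partners' complex, except where stated.

Overall the step comes out at a reaction energy of -17.6 kcal/mol, from start to end of the path, where the products lie together as an ion pair. At this level the ion pair lies below the starting complex, against the forecaster's guess of a high-energy product side. This step has a barrier of 8.9 kcal/mol. The blind guess of 30.0 kcal/mol for the barrier turned out 21.1 kcal/mol too high. The path was followed from one initial conformer.

Next, the two bonds. For what comes now, bond orders (Wiberg) and charges come from GFN2-xTB. Take the new bond: the optimised product has C4-N3 of length 1.46 Å at the end of the path, and the saddle point has C4-N3 at 1.93 Å in the transition state. The guess of 1.65 Å for C4-N3 proved 0.28 Å too short. The bond orders in that same picture are a C4-N3 bond order of 0.39 and a C4-Cl2 bond order of 0.87.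

Then the bond to chlorine: the reactant has a C4-Cl2 distance of 1.73 Å at the path's start, and the saddle point has C4-Cl2 of length 1.81 Å at the saddle. The guess of 2.20 Å for C4-Cl2 was 0.39 Å too long. The potential imitates ωB97M-V/def2-TZVPD. One shift fitted to DFT on steps of this kind lowered the energy of the saddle point by three tenths of a kcal/mol.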